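The question is which bonds have to be made and which have to be given up, between which labelled atoms, in `BrC=[C:8]=[O:5].O=[C:6]=[CH:7]C(F)(F)F>>O=[C:6]1[O:5]/[C:8](=C/Br)[C@H:7]1C(F)(F)F`.

The step drawn here, read from left to right, is a [2+2] cycloaddition of two ketenes to a 4-alkylidene beta-lactone (the diketene type).

Two bonds form: C7-C8 and C6-O5. No bond breaks outright, as drawn. What is given up is one double bond in each ketene: C7-C6 drops to a single bond, and C8-O5 drops to a single bond.

On the left stand two separate molecules. The first, `[O:5]=[C:8]=CBr`, is bromoketene: C8 is its central carbon, doubly bonded to O5 and to a carbon that bears a bromine and a hydrogen. The second, `O=[C:6]=[CH:7]C(F)(F)F`, is trifluoromethylketene: C6 is its central carbon, doubly bonded to an unlabelled oxygen and to C7, and C7 bears a hydrogen and the trifluoromethyl group.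

On the right stands one molecule, `O=[C:6]1[O:5]/[C:8](=C/Br)[C@H:7]1C(F)(F)F`, with a four-membered ring whose members in order are C6, O5, C8 and C7. In this ring, C6 is the carbonyl carbon, C8 bears the exocyclic double bond to the bromine-bearing carbon, and C7 is a stereocentre, drawn with one configuration. The exocyclic double bond is also drawn with one defined geometry.

One set of geometries, optimised at B3LYP-D3(BJ)/def2-SVP, serves both levels; the energies are electronic, in the gas phase; reaction energies are differences between the separate, relaxed molecules of the two sides.

This step's reaction energy reads -28.2 kcal/mol at M06-2X/def2-TZVP and -29.5 kcal/mol at ωB97M-V/def2-TZVP: the reaction energy shifts by -1.3 kcal/mol.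

Among the 134 steps counted for this class, the median shift is -1.9 kcal/mol and eight of ten fall between -2.5 kcal/mol and -1.3 kcal/mol; not among those counted, this step lies at the upper end of that span.

Given a further step of the class, its reaction energy at M06-2X/def2-TZVP less 1.9 kcal/mol stands for the one at ωB97M-V/def2-TZVP, give or take 0.6 kcal/mol, that span's farthest reach from its median; it is the shift's spread that the margin measures: how near either level comes to the true value is another matter.

This step by the rule: -28.2 kcal/mol less 1.9 kcal/mol comes to -30.1 kcal/mol; at ωB97M-V/def2-TZVP the calculation gives -29.5 kcal/mol; 0.6 kcal/mol apart, inside the margin.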